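A: The reaction as drawn is `CC/[N:6]=[CH:1]/[O:4][C:7](C)=O>>CC[N:6]([CH:1]=[O:4])[C:7](C)=O`. N6 carries the ethyl group, C1 carries one hydrogen, and O4 carries the acetyl group through C7. As drawn, from left to right, this step is a Mumm rearrangement.

B: Which bonds change?

A: N6-C7 forms and O4-C7 breaks. C1-O4 rises to a double bond, and C1-N6 drops to a single bond.

B: What should that cost?

A: The forecaster pictured one concerted motion through a tight ring of N6, C1, O4 and C7. It thought C7 would help as an electrophilic acyl carbon. It reasoned that the ring geometry and the stretching carbon-oxygen bond would still make the climb hard.

B: And the energy of the product side?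

A: The forecaster argued that imidate-type bonding should give way to amide-type bonding with a net release of energy. It thought two carbonyls sharing the nitrogen lone pair would temper that gain.

B: Now the calculation. How high is the saddle point?

A: Barriers are counted from the reactant at its lowest located minimum; unless something else is named they are given in electronic energy, in the gas phase, at ωB97M-V/def2-TZVP//B3LYP-D3(BJ)/def2-SVP. The calculation finds a barrier of 25.5 kcal/mol in electronic energy above the reactant at its lowest located minimum at ωB97M-V/def2-TZVP//B3LYP-D3(BJ)/def2-SVP in the gas phase. The blind forecast of 30.0 kcal/mol for the barrier in electronic energy above the reactant at its lowest located minimum at ωB97M-V/def2-TZVP//B3LYP-D3(BJ)/def2-SVP in the gas phase lies 4.5 kcal/mol over the calculated value.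

B: What do the other kinds of energy give?

A: Zero-point energy brings a barrier of 24.7 kcal/mol in electronic energy with zero-point energy above the reactant at its lowest located minimum at ωB97M-V/def2-TZVP//B3LYP-D3(BJ)/def2-SVP in the gas phase. Enthalpy leaves a barrier of 24.4 kcal/mol in enthalpy above the reactant at its lowest located minimum at ωB97M-V/def2-TZVP//B3LYP-D3(BJ)/def2-SVP in the gas phase. Free energy gives a barrier of 25.5 kcal/mol in free energy (harmonic, 1 atm) above the reactant at its lowest located minimum at ωB97M-V/def2-TZVP//B3LYP-D3(BJ)/def2-SVP in the gas phase. Treating the low modes apart yields a barrier of 25.3 kcal/mol in free energy (low modes after Grimme, 1 atm) above the reactant at its lowest located minimum at ωB97M-V/def2-TZVP//B3LYP-D3(BJ)/def2-SVP in the gas phase.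

B: And the standard state?

A: The standard state of a free energy of a dissolved species is the reference concentration at which that species is counted. On that footing comes a barrier of 25.5 kcal/mol in free energy (harmonic, 1 M) above the reactant at its lowest located minimum at ωB97M-V/def2-TZVP//B3LYP-D3(BJ)/def2-SVP in the gas phase. The low-mode treatment on the same footing gives a barrier of 25.3 kcal/mol in free energy (low modes after Grimme, 1 M) above the reactant at its lowest located minimum at ωB97M-V/def2-TZVP//B3LYP-D3(BJ)/def2-SVP in the gas phase.

B: What happens on the same geometries with other functionals?

A: With the saddle point and the minima on both sides kept as optimised at B3LYP-D3(BJ)/def2-SVP, the barrier in electronic energy above the reactant at its lowest located minimum in the gas phase comes to 23.5 kcal/mol at B3LYP-D3(BJ)/def2-SVP, 28.2 kcal/mol at M06-2X/def2-TZVP, 23.5 kcal/mol at PBE0-D3(BJ)/def2-SVP, 25.6 kcal/mol at ωB97X-D/def2-TZVP and 25.5 kcal/mol at ωB97M-V/def2-TZVP.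

B: And each shift on its own?

A: In electronic energy in the gas phase, the change from B3LYP-D3(BJ)/def2-SVP to M06-2X/def2-TZVP//B3LYP-D3(BJ)/def2-SVP raises the barrier, counted from the reactant at its lowest located minimum, by 4.7 kcal/mol. In electronic energy in the gas phase, the change from B3LYP-D3(BJ)/def2-SVP to ωB97X-D/def2-TZVP//B3LYP-D3(BJ)/def2-SVP raises the barrier, counted from the reactant at its lowest located minimum, by 2.1 kcal/mol. In electronic energy in the gas phase, the change from B3LYP-D3(BJ)/def2-SVP to PBE0-D3(BJ)/def2-SVP//B3LYP-D3(BJ)/def2-SVP moves the barrier, counted from the reactant at its lowest located minimum, by 0.0 kcal/mol, which counts as about the same.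

B: What about a continuum around the molecule?

A: Four models answer that, two for each solvent. Going from the gas phase to a conductor-like polarizable continuum model of acetonitrile at B3LYP-D3(BJ)/def2-SVP, in electronic energy, moves the barrier, counted from the reactant at its lowest located minimum, by 0.7 kcal/mol, which counts as about the same. Going from the gas phase to the SMD (solvation model based on density) continuum model of acetonitrile at B3LYP-D3(BJ)/def2-SVP, in electronic energy, lowers the barrier, counted from the reactant at its lowest located minimum, by 1.2 kcal/mol. The second solvent comes next. Going from the gas phase to a conductor-like polarizable continuum model of toluene at B3LYP-D3(BJ)/def2-SVP, in electronic energy, moves the barrier, counted from the reactant at its lowest located minimum, by 0.3 kcal/mol, which counts as about the same. Going from the gas phase to the SMD (solvation model based on density) continuum model of toluene at B3LYP-D3(BJ)/def2-SVP, in electronic energy, lowers the barrier, counted from the reactant at its lowest located minimum, by 1.4 kcal/mol.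

B: Where does the step lead?

A: The path ends with a reaction energy of -19.5 kcal/mol in electronic energy between the minima at the two ends of the path at ωB97M-V/def2-TZVP//B3LYP-D3(BJ)/def2-SVP in the gas phase. The calculation also has a reaction energy of -21.9 kcal/mol in electronic energy between the minima at the two ends of the path at B3LYP-D3(BJ)/def2-SVP in the gas phase. Another count yields a reaction energy of -16.4 kcal/mol in electronic energy between the separate, relaxed molecules of the two sides at ωB97M-V/def2-TZVP//B3LYP-D3(BJ)/def2-SVP in the gas phase. The blind forecast of -13.0 kcal/mol for the reaction energy in electronic energy between the separate, relaxed molecules of the two sides at ωB97M-V/def2-TZVP//B3LYP-D3(BJ)/def2-SVP in the gas phase lies 3.4 kcal/mol over the calculated value.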